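Reading the two partners as drawn comes before anything else. In `c1ccc([N-:2][N+:6]#[CH:7])cc1` a phenyl group sits directly on N2, the atom drawn with the formal negative charge; its neighbour N6 carries the formal positive charge and is drawn triply bonded to C7, a carbon that holds one hydrogen and no other substituent. In `CO/[CH:9]=[CH:1]/C` the double bond joins C9 and C1: C9 bears a methoxy group through its oxygen, along with one hydrogen, and C1 bears a methyl group, along with one hydrogen. The reaction as drawn is `c1ccc([N-:2][N+:6]#[CH:7])cc1.CO/[CH:9]=[CH:1]/C>>CO[C@@H:9]1[CH:7]=[N:6][N:2](c2ccccc2)[C@H:1]1C`.

The step drawn here, read from left to right, is a 1,3-dipolar cycloaddition of a nitrile imine to an alkene.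

Comparing the two sides of the drawing, two bonds form, C7-C9 and N2-C1. C7 is joined to C9 and N2 to C1, so a ring closes. The product is drawn with a five-membered ring that holds two nitrogens and three carbons. C9-C1 drops to a single bond. C7-N6, drawn triple on the left, stands as a double bond on the right, and neither N2 nor N6 carries a formal charge there. The methoxy group stays on C9, the methyl group on C1 and the phenyl group on N2, and C9 and C1 are both drawn with a defined configuration in the product.

The drawing leaves open where the highest point of the path lies and how high it stands. From here on, unless the sentence names something else, read every energy as electronic energy at B3LYP-D3(BJ)/def2-SVP in the gas phase and every barrier as measured from the complex of the two partners. Likewise, by bond order is meant the Wiberg bond order in the IAO basis.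

Where along the path does the transition state lie? The transition state is reached at 30% of the stretch of the path in which the bonds change. And how high does it stand? In the calculation the step has a barrier that comes to 12.0 kcal/mol in electronic energy above the complex of the two partners at B3LYP-D3(BJ)/def2-SVP in the gas phase. Beside it stands a barrier that comes to 14.8 kcal/mol in electronic energy above the complex of the two partners at ωB97M-V/def2-TZVP//B3LYP-D3(BJ)/def2-SVP in the gas phase. Is that transition state early or late? At the transition state the two forming bonds stand, on average, at 25% of their change in bond order; under 40% counts as early and over 60% as late, so it is early; the per cent of the stretch measures something else, the place on the way. The path runs in one stage.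

The atoms to watch from here are C7 with C9 and N2 with C1. The point at 50% of the stretch of the path in which the bonds change has an electronic energy at B3LYP-D3(BJ)/def2-SVP in the gas phase of 4.9 kcal/mol above the complex of the two partners, with 1.90 Å for C7-C9 (bond order 0.64), 2.31 Å for N2-C1 (0.42). Staying with C7-C9 and N2-C1, the point at 98% of that stretch has an energy of -36.5 kcal/mol, with 1.52 Å for C7-C9 (bond order 0.97), 1.69 Å for N2-C1 (0.85).

The point at 98% of that stretch is not the path's end: its energy stands 17.0 kcal/mol above the minimum at the product end of the path. The calculation gives a -53.5 kcal/mol reaction energy in electronic energy between the minima at the two ends of the path at B3LYP-D3(BJ)/def2-SVP in the gas phase.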